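In the reactant `[H]/N=[C:1](/N)[N:4](N)/[C:3](N)=[N:2]/[H]`, the central nitrogen N4 carries an amino group and is singly bonded to two carbon atoms, C1 and C3. Each of these carbons bears an amino group of its own and a doubly bonded imine nitrogen with one hydrogen; the imine nitrogen on C3 is N2. In the product `[H]/N=[C:1](/N)[NH:2]/[C:3](N)=[N:4]/N`, N2 keeps its hydrogen and takes the bridging position between C1 and C3, while N4, still bonded to its amino group, stands at the end of a double bond to C3. Reading one structure against the other gives the changes. C1-N2 forms. N4-C1 breaks. N4-C3 rises to a double bond, and C3-N2 drops to a single bond. The carbon C1, with its amino and imine groups, thus passes from one nitrogen on C3 to the other, and C3 stays attached to both nitrogens throughout. At the saddle point the reacting atoms C1, N2, C3 and N4 form a ring of four atoms. The saddle point and the minima on both sides of it were optimised at B3LYP-D3(BJ)/def2-SVP; the other levels are single points on those geometries.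

How high is the barrier of this shift, and what does each of the other levels make of it? As a convention for what comes next, energies are given in electronic energy at B3LYP-D3(BJ)/def2-SVP in the gas phase, unless something else is named, and a barrier is counted from the minimum at the reactant end of the path. At the geometry's own level the step has a barrier of 53.0 kcal/mol in electronic energy above the minimum at the reactant end of the path at B3LYP-D3(BJ)/def2-SVP in the gas phase. Leaving out the dispersion term gives a barrier of 52.3 kcal/mol in electronic energy above the minimum at the reactant end of the path at B3LYP/def2-SVP//B3LYP-D3(BJ)/def2-SVP in the gas phase. The next level assigns the step a barrier of 53.4 kcal/mol in electronic energy above the minimum at the reactant end of the path at M06-2X/def2-TZVP//B3LYP-D3(BJ)/def2-SVP in the gas phase. With the remaining level comes a barrier of 51.8 kcal/mol in electronic energy above the minimum at the reactant end of the path at ωB97M-V/def2-TZVP//B3LYP-D3(BJ)/def2-SVP in the gas phase.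

Reactant and product hold the same groups, differently connected, and the question is where the two minima lie relative to each other. The optimisation level yields a 0.1 kcal/mol reaction energy in electronic energy between the minima at the two ends of the path at B3LYP-D3(BJ)/def2-SVP in the gas phase. The same functional taken by itself has a -0.9 kcal/mol reaction energy in electronic energy between the minima at the two ends of the path at B3LYP/def2-SVP//B3LYP-D3(BJ)/def2-SVP in the gas phase. Next stands a -1.3 kcal/mol reaction energy in electronic energy between the minima at the two ends of the path at M06-2X/def2-TZVP//B3LYP-D3(BJ)/def2-SVP in the gas phase. Then there is a -1.6 kcal/mol reaction energy in electronic energy between the minima at the two ends of the path at ωB97M-V/def2-TZVP//B3LYP-D3(BJ)/def2-SVP in the gas phase.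

Now the shifts of the barrier, in the same order of levels. At B3LYP-D3(BJ)/def2-SVP, in electronic energy, the D3(BJ) dispersion term moves the barrier, counted from the minimum at the reactant end of the path, by 0.7 kcal/mol, which counts as about the same. Set against B3LYP-D3(BJ)/def2-SVP, M06-2X/def2-TZVP//B3LYP-D3(BJ)/def2-SVP moves the barrier, counted from the minimum at the reactant end of the path, by 0.4 kcal/mol, which counts as about the same, both in electronic energy in the gas phase. Set against B3LYP-D3(BJ)/def2-SVP, ωB97M-V/def2-TZVP//B3LYP-D3(BJ)/def2-SVP lowers the barrier, counted from the minimum at the reactant end of the path, by 1.1 kcal/mol, both in electronic energy in the gas phase.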